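`C[C:8]([CH:5]=[CH2:2])=[CH2:1].C1CC1[CH:6]=[O:9]`

Six atoms make up the ring in which the bonds change. Going round it, they are C1, C8, C5, C2, C6 and O9, and the two molecules meet here in the exo approach. C1, C8, C5 and C2 belong to isoprene, `[CH2:2]=[CH:5][C:8](=[CH2:1])C`, while C6 and O9 belong to cyclopropanecarbaldehyde, `[O:9]=[CH:6]C1CC1`.

Take isoprene as drawn. C1 is a methylene end, double-bonded to C8. A single bond joins C8 to C5, and C5 is double-bonded to C2, the other methylene end. C8 carries the methyl group, the one substituent on this chain, and C5 carries a hydrogen. In the aldehyde, C6 is the carbonyl carbon, double-bonded to O9. It carries a hydrogen and the cyclopropyl group, and that group stands outside the ring of reacting atoms.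

Now the reaction itself. Two bonds form: C2-C6 joins one methylene end of isoprene to the aldehyde carbon, and C1-O9 joins the other methylene end to the oxygen. In the same step C5-C8 rises to a double bond, C2-C5 drops to a single bond, C8-C1 drops to a single bond, and C6-O9 drops to a single bond.

The product, `C[C:8]1=[CH:5][CH2:2][C@@H:6](C2CC2)[O:9][CH2:1]1`, is a six-membered ring holding one oxygen and one carbon-carbon double bond, the one between C8 and C5. The methyl group stays on C8, now a ring alkene carbon. C1 is now a ring methylene between C8 and O9, and C2 a ring methylene between C5 and C6. The cyclopropyl group stays on C6, a stereocentre in the product, directly bonded to O9 and intact as drawn.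

As drawn, this reaction is a hetero-Diels-Alder reaction of a diene with a heterodienophile; a card of that class is counted over 54 such reactions that we have computed ourselves, each with a path that joins its two ends; all of them are computed here along the path that takes the exo approach, form pairings other than those of a cyclopentadiene, a furan, butadiene or a 1-substituted open-chain diene with an aliphatic aldehyde, and have 7 to 10 non-hydrogen atoms in all. At ωB97M-V/def2-TZVP//B3LYP-D3(BJ)/def2-SVP in the gas phase, all energies are electronic; a barrier counts from the separated molecules. On the card the middle eight tenths of the barriers run from 19.9 kcal/mol to 29.4 kcal/mol, around a median of 22.3 kcal/mol. The card's test on itself: each member is left out in turn and given the median of the others; the mean absolute error is 2.8 kcal/mol, and 52% of the estimates lie within two kcal/mol. Left out in its turn, this reaction is given 22.3 kcal/mol. Calculated, the barrier is 31.6 kcal/mol. That lies over the upper end of the span of the card's middle eight tenths. At 9.3 kcal/mol too low, the estimate's miss is larger than the card's mean error of 2.8 kcal/mol. At the saddle point, for C2-C6 the card's middle eight tenths run from 1.74 Å to 2.08 Å, the card's estimate is 1.95 Å, the calculated length 2.09 Å; for C1-O9 the card's middle eight tenths run from 2.00 Å to 2.30 Å, the card's estimate is 2.19 Å, the calculated length 2.00 Å. Judged by how far the bond changes have come, the transition state is central.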